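`CCO[C:6]1=[CH:3][C@H:9](OC)[C:5]1=O>>CCO[C:6](/[CH:3]=[CH:9]/OC)=[C:5]=O`

`CO[C@H:9]1[CH:3]=[C:6](C(=O)N(C)C)[C:5]1=O>>CO/[CH:9]=[CH:3]/[C:6](C(=O)N(C)C)=[C:5]=O`

Each of the two reactions drawn here, read from left to right, is an electrocyclic ring opening of a cyclobutenone to a vinylketene.

The same four-membered ring stands in both the ethoxy member and the dimethylcarbamoyl member. Its atoms are C5, C6, C3 and C9, with C5 a ketone carbonyl carbon, a double bond between C6 and C3, and a single bond between C3 and C9. C9 is the ring's one stereocentre and bears a hydrogen and a methoxy group, while C3 bears a hydrogen. The drawn change is also the same in both members. The ring bond C5-C9 breaks, and no new bond forms. C5-C6 rises to a double bond, C3-C9 rises to a double bond, and C6-C3 drops to a single bond. The one group that differs sits on C6: an ethoxy group, joined through its oxygen, in the ethoxy member, and a dimethylcarbamoyl group, joined through its carbonyl carbon, in the dimethylcarbamoyl member. C6 is itself a reacting atom, bonded directly to C5, one end of the breaking bond. Each product is an open chain, in which C6, C5 and the carbonyl oxygen form the ketene unit, the group remains on C6, and the methoxy group remains on C9.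

Each structure is the one optimised in the gas phase, with the solvent model added by a single-point calculation; the numbers compared are electronic energies at B3LYP-D3(BJ)/def2-SVP; both members' barriers are counted from the reactant at its lowest located minimum; no lower barrier is named where the two lie within 1.0 kcal/mol. The ethoxy member's barrier stands at 24.8 kcal/mol and the dimethylcarbamoyl member's at 20.2 kcal/mol in the gas phase; between the two lies a gap of 4.6 kcal/mol, the dimethylcarbamoyl member being the lower. In a conductor-like polarizable continuum model of acetonitrile one finds a barrier of 24.9 kcal/mol for the ethoxy member and of 19.3 kcal/mol for the dimethylcarbamoyl member; the dimethylcarbamoyl member's is the lower by 5.6 kcal/mol. The change from the gas phase to the conductor-like model of acetonitrile moves the ethoxy member's barrier by +0.1 kcal/mol and the dimethylcarbamoyl member's by -0.9 kcal/mol; the gap, the dimethylcarbamoyl member's barrier less the ethoxy member's, goes from -4.6 kcal/mol to -5.6 kcal/mol: a move of 1.0 kcal/mol. Taking the counted pairs of the class together, 350 pairs of 307 reactions, by size, the median move is 1.4 kcal/mol for a barrier and 0.4 kcal/mol for a gap, and eight gaps of ten move by 0.7 kcal/mol or less; among the 237 pairs with a called gap in the gas phase the order is the same in the conductor-like model of acetonitrile for 213, the other way round for none and too close to call for 24; the count takes in this pair too. With a further pair of the class in view, the gap in the gas phase carries over to the conductor-like model of acetonitrile as it is, within 0.7 kcal/mol in eight cases of ten; a barrier by itself moves by 1.4 kcal/mol in the median, at least twice as far as a gap (0.4 kcal/mol); what is counted is what the change of medium does to a pair's gap, not the error of the continuum model. For this pair the gap's move is 1.0 kcal/mol: beyond the 0.7 kcal/mol that covers eight cases of ten; and the order stands: the lower barrier is the dimethylcarbamoyl member's in the gas phase and in the conductor-like model of acetonitrile.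

How often such an estimate holds was counted on some computed cases of the class; for further cases it may hold less often.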